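Structures first. The reaction as drawn is `c1ccc([N+:4](=[CH2:6])[O-:7])cc1.c1cncc([C:5]#[CH:3])c1>>c1ccc([N:4]2[CH2:6][C:5](c3cccnc3)=[CH:3][O:7]2)cc1`. N4 bears the formal plus charge and a phenyl group. O7, next to it, bears the formal minus charge. C6 is a bare methylene end on N4. C5 carries the pyridyl ring. C3 carries only its hydrogen. C6 bonds to C5 and O7 bonds to C3. C6-N4 drops to a single bond. C5-C3 stands double in the product. The product has a ring of five atoms.

As drawn, from left to right, this step is a 1,3-dipolar cycloaddition of a nitrone to an alkyne.

How high is the climb? The forecaster pictured a concerted but unbalanced transition state. It reasoned that the pyridyl ring would lower the alkyne's empty orbital and help the nitrone's filled orbital reach it. The forecaster thought the nitrone carbon the less nucleophilic end. It judged the match only moderate. The forecaster expected the phenyl group to stabilise the reactant slightly and cost a little activation. It assumed that alkynes would be somewhat less reactive than alkenes.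

And the far end of the path? The forecaster reasoned that turning a triple bond into a ring double bond plus two new single bonds should release energy. It thought that lost conjugation at both rings would trim that gain, but it was mistaken about the pyridyl ring, which stays conjugated with the C5-C3 double bond in the product.

Now I need a number. What follows is electronic energy at ωB97M-V/def2-TZVP on geometries from B3LYP-D3(BJ)/def2-SVP in the gas phase, with each barrier counted from the separated molecules, wherever nothing else is named. The calculation gives a barrier of 10.5 kcal/mol at ωB97M-V/def2-TZVP//B3LYP-D3(BJ)/def2-SVP in the gas phase, in electronic energy, above the separated molecules. The blind forecast of 15.0 kcal/mol for the barrier in electronic energy above the separated molecules at ωB97M-V/def2-TZVP//B3LYP-D3(BJ)/def2-SVP in the gas phase turned out 4.5 kcal/mol too high.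

I keep the structures and change the level. Level after level on the same structures (the saddle point and the minima on both sides, from B3LYP-D3(BJ)/def2-SVP), the barrier in electronic energy above the separated molecules in the gas phase reads 5.7 kcal/mol at B3LYP-D3(BJ)/def2-SVP, 12.3 kcal/mol at B3LYP/6-31G(d), 11.6 kcal/mol at M06-2X/def2-TZVP, 11.2 kcal/mol at ωB97X-D/6-311+G(d,p) and 10.5 kcal/mol at ωB97M-V/def2-TZVP. I set each one beside the geometry's own level. Going from B3LYP-D3(BJ)/def2-SVP to B3LYP/6-31G(d)//B3LYP-D3(BJ)/def2-SVP, in electronic energy in the gas phase, raises the barrier, counted from the separated molecules, by 6.6 kcal/mol. Next, going from B3LYP-D3(BJ)/def2-SVP to M06-2X/def2-TZVP//B3LYP-D3(BJ)/def2-SVP, in electronic energy in the gas phase, raises the barrier, counted from the separated molecules, by 5.9 kcal/mol. Then, going from B3LYP-D3(BJ)/def2-SVP to ωB97X-D/6-311+G(d,p)//B3LYP-D3(BJ)/def2-SVP, in electronic energy in the gas phase, raises the barrier, counted from the separated molecules, by 5.5 kcal/mol.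

Where does the step lead? The path ends with a reaction energy of -46.5 kcal/mol at ωB97M-V/def2-TZVP//B3LYP-D3(BJ)/def2-SVP in the gas phase, in electronic energy, between the minima at the two ends of the path. I also note a reaction energy of -46.6 kcal/mol at B3LYP-D3(BJ)/def2-SVP in the gas phase, in electronic energy, between the minima at the two ends of the path. I then get a reaction energy of -53.0 kcal/mol at ωB97M-V/def2-TZVP//B3LYP-D3(BJ)/def2-SVP in the gas phase, in electronic energy, between the separate, relaxed molecules of the two sides. The blind forecast of -42.0 kcal/mol for the reaction energy in electronic energy between the separate, relaxed molecules of the two sides at ωB97M-V/def2-TZVP//B3LYP-D3(BJ)/def2-SVP in the gas phase turned out 11.0 kcal/mol too high.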